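Notes on this one, so I can find it again: `CC[C:9](=O)[O:3]/[C:7](C)=[N:2]/C1CCC1>>CC[C:9](=O)[N:2](C1CCC1)[C:7](C)=[O:3]`.

The forecaster pictured both bond changes in one step with no intermediate on the way. It pictured a ring through N2, C7, O3 and C9 at the saddle point, with C9 caught between the incoming nitrogen and the departing oxygen.

As drawn, from left to right, this step is a Mumm rearrangement.

Reading the drawing properly: on the left, C9 is the carbonyl carbon of an acyl group with an ethyl chain, and it sits on O3. O3 is bonded to C7, C7 carries a methyl group and is double-bonded to N2, and N2 carries the cyclobutyl ring. On the right, N2 is bonded to C9, to C7 and to the ring, and C7 is double-bonded to O3. So N2-C9 forms and O3-C9 breaks, C7-O3 rises to a double bond, and C7-N2 drops to a single bond.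

Now the forecaster's route to a barrier. The forecaster mistakenly took the lone pair on N2, which in fact lies in the imidate plane and outside the π system, to be conjugated at C7, and reasoned that this would leave a reasonable but not strong nucleophile. The forecaster judged C9 an ordinary ester carbonyl, activated only through its leaving oxygen. O3 was expected to leave more readily than a simple alkoxide because it would be part of an imidate. The forecaster expected a considerable driving force from trading the carbon-nitrogen double bond and the ester for two amide-type linkages. The forecaster judged that poor orbital alignment in the ring geometry would still keep the barrier up.

Then the lengths. Both partial bonds should be long at the saddle point. The forecaster reasoned that N2-C9 would be the longer of the two, with nitrogen taken as the larger atom and the attack still incomplete.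

Then the position along the path. The forecaster thought the driving force would push the transition state toward the reactant side and that the reorganisation of bonds would push back. It concluded that the transition state would be central.

That is everything from the structures. Now the calculation, in the same order: energy, distances, then the look of the saddle point.

Energy comes in here: unless something else is named, an energy here is an electronic energy at ωB97M-V/def2-TZVP on geometries from B3LYP-D3(BJ)/def2-SVP in the gas phase and a barrier is counted from the minimum at the reactant end of the path. The step as a whole comes with a reaction energy of -14.4 kcal/mol at ωB97M-V/def2-TZVP//B3LYP-D3(BJ)/def2-SVP in the gas phase, in electronic energy, between the minima at the two ends of the path. For the climb, the calculation gives a 17.2 kcal/mol barrier at ωB97M-V/def2-TZVP//B3LYP-D3(BJ)/def2-SVP in the gas phase, in electronic energy, above the minimum at the reactant end of the path. The blind forecast of 29.0 kcal/mol for the barrier in electronic energy above the minimum at the reactant end of the path at ωB97M-V/def2-TZVP//B3LYP-D3(BJ)/def2-SVP in the gas phase proved 11.8 kcal/mol too high.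

On to the saddle point itself, which has a single imaginary frequency of 352i cm-1. N2-C9 makes up 43% of the stretching of the two forming and breaking bonds in the imaginary mode, and O3-C9 makes up 57% of the stretching of the two forming and breaking bonds in the imaginary mode.

Next, the distances. The two ends of the path frame the question, with an O3-C9 distance of 1.39 Å at the reactant end of the path and an N2-C9 distance of 1.42 Å at the product end of the path. The optimised structure has an N2-C9 distance of 1.89 Å at the transition state. The forecast of 2.00 Å for N2-C9 proved 0.11 Å too long, which counts as a hit. For the breaking bond, the computed value is an O3-C9 distance of 1.76 Å. The forecast of 1.85 Å for O3-C9 proved 0.09 Å too long, which counts as a hit.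

Electrons now: by bond order is meant the Wiberg bond order in the IAO basis, by charge the IAO charge, at B3LYP-D3(BJ)/def2-SVP. Charges are worth setting side by side, atom by atom. The leaving oxygen pairs up as O3 with a charge of -0.34 e at the reactant end of the path and O3 with a charge of -0.44 e at the transition state. On the attacking side the pair is N2 with a charge of -0.34 e at the reactant end of the path and N2 with a charge of -0.28 e at the transition state. At the carbonyl carbon the calculation has C9 with a charge of 0.54 e at the reactant end of the path and C9 with a charge of 0.50 e at the transition state.

The saddle point carries an N2-C9 bond order of 0.43 and an O3-C9 bond order of 0.48. Around C7, the computed values are a C7-O3 bond order of 1.29 and a C7-N2 bond order of 1.54.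

How far has each bond come? N2-C9 has made 40% of its change in bond order, and O3-C9 has made 49% of its change in bond order. On average the two forming and breaking bonds stand at 44% of their change in bond order. The two changes also carry a synchronicity of 0.89 at the transition state.

Last question, the place of the saddle point along the path: the blind forecast that the transition state would be central holds: this is a central transition state.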